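`CCCn1nnnc1Nc1ccn[c:6]([Br:5])n1.[Cu:3]<-1([N:2]2CCCC2=[O:1])<-[NH](C)CC[NH:4]1C`

Our organic partner is a bromopyrimidine: Br5 sits on C6, the ring carbon between the ring nitrogens, and an amino link elsewhere on the ring carries a propyl tetrazole. Here is the bromopyrimidine together with its copper amide complex, and where the step takes them: `CCCn1nnnc1Nc1ccn[c:6]([Br:5])n1.[Cu:3]<-1([N:2]2CCCC2=[O:1])<-[NH](C)CC[NH:4]1C>>[Cu:3]<-1([Br:5])(<-[NH](C)CC[NH:4]1C)([c:6]1nc(Nc2nnnn2CCC)ccn1)[N:2]1CCCC1=[O:1]`

Both geometries and energies were computed with OrbMol v2, a neural network potential. At the start the two molecules form one complex. The ligands on Cu3 at the start include dimethylethylenediamine and a deprotonated pyrrolidinone. We mark H4 on an amine nitrogen and O1 on the ring carbon attached to N2, a pair we come back to on the board. The change drawn is an oxidative addition of an aryl halide to a neutral copper complex. At the start the aryl halide lies beside the complex and is not bound to Cu3, so the barrier holds its whole approach. As the drawing has it, Cu3-C6 and Cu3-Br5 form, and C6-Br5 breaks. The complex was computed as a singlet at all three points.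

The forecaster saw the structures, the type of step, the method and a remark on the start, and no number. The forecaster read C6, flanked by ring nitrogens and carrying Br5, as strongly electron-poor, with a low-lying antibonding orbital in its carbon-bromine bond ready to accept density from the metal. It judged that the amino group and the tetrazole pulled in opposite senses and had little net effect. It reasoned that the anionic N2 and the amines enriched Cu3, but that charge spread onto O1 limited this push and that copper gave up its filled d shell reluctantly, which left a substantial barrier. It expected the bound start, held through H4 and by dispersion, to add a little to that barrier, yet it still placed the climb below the one for an ordinary aryl bromide. It judged the crowded product to be helped by strong bonds from Cu3 to C6 and Br5 and by the electron-poor aryl group, though not enough to turn the step downhill. Given an uphill step, it reasoned that the saddle point came late, with Cu3-C6 almost formed and C6-Br5 well stretched.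

Let us now put the calculation on the board, energies ahead of geometry. OrbMol v2 imitates ωB97M-V/def2-TZVPD; a small network trained at this level on similar steps corrected its electronic energies. With that in hand, we write out the profile from start to finish. The measure is gas-phase electronic energy, from the starting minimum. We find a climb of 11.1 kcal/mol to the saddle point. One conformer and arrangement of the partners was followed, and a lower one may exist. We now hold the forecast against this. For the barrier the guess came to 25.0 kcal/mol, 13.9 kcal/mol too high. The second minimum sits 6.4 kcal/mol above the first, and the finish faces a return barrier of 4.7 kcal/mol. For end minus start the guess was 10.0 kcal/mol, 3.6 kcal/mol too high.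

Now we turn to the geometry, beginning with the atoms around the metal. Cu3-N2 is 1.96 Å at the top and 1.95 Å at the finish. Cu3-Br5 is 2.41 Å at the top and 2.34 Å at the finish. The angle C6-Cu3-Br5 is 57° at the top and 81° at the finish, while the angle N2-Cu3-C6 runs from 99° at the top to 88° at the finish. The contact H4···O1 goes from 2.0 Å at the outset to 1.8 Å at the top and to 1.7 Å at the finish. That leaves the reacting carbon, and we take its bonds in turn. At the top C6-Br5 comes to 2.14 Å; it is 1.90 Å at the outset and 2.76 Å at the finish. For C6-Br5 at the saddle point the guess stood at 2.25 Å, 0.11 Å too long. Cu3-C6 is 2.06 Å at the top and 1.89 Å at the finish. For Cu3-C6 at the transition state the forecast came to 1.97 Å, 0.09 Å too short. At the end of this step one nitrogen of the chelating ligand is held only loosely by copper.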